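Read off the structures as drawn, `c1ccc(C[C@H:7]2[CH:8]=[CH:9][CH2:1]2)cc1>>c1ccc(C/[CH:7]=[CH:8]/[CH:9]=[CH2:1])cc1` has one substituent at its reacting atoms: a benzyl group on C7, attached through its methylene carbon, with the phenyl ring on that carbon. The step drawn here, read from left to right, is an electrocyclic ring opening of a cyclobutene.

The reactant `[CH:9]1=[CH:8][C@H:7](Cc2ccccc2)[CH2:1]1` is a neutral hydrocarbon with a four-membered carbocycle. Going round the ring, C7 is bonded to C8, C8 to C9, C9 to C1, and C1 back to C7. C8 and C9 are the alkene carbons, joined by the ring double bond, and each bears one hydrogen. C1 is a ring methylene with two hydrogens and no substituent. C7 bears one hydrogen and the benzyl group, and it is the one stereocentre of the molecule, with its configuration specified in the drawing. Neither the phenyl ring nor the benzyl methylene carbon stands among the atoms whose bonds change.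

Four bonds change, all of them between ring carbons. The ring bond C7-C1 breaks, and this opens the ring. C7-C8 rises to a double bond. C9-C1 rises to a double bond. C8-C9 drops to a single bond. No bond forms between atoms that were apart in the reactant, and no atom enters or leaves.

New in the product `[CH2:1]=[CH:9]/[CH:8]=[CH:7]/Cc1ccccc1` is an open chain with two double bonds, the one at C7-C8 drawn with E geometry. C7 now bears one hydrogen and the benzyl group and is no stereocentre, and C1 is a terminal methylene end.

Electronic energies in the gas phase, barriers from the reactant at its lowest located minimum; both levels on geometries from B3LYP-D3(BJ)/def2-SVP. -1.0 kcal/mol: by so much this step's barrier moves from B3LYP/def2-SVP, 34.4 kcal/mol, to B3LYP-D3(BJ)/def2-SVP, 33.4 kcal/mol. That move has a median of -0.7 kcal/mol in its class (208 steps computed alike) and runs from -1.0 kcal/mol to +0.1 kcal/mol in eight of ten: this step lies at the lower edge of that span. The barrier at B3LYP/def2-SVP with the class's median added came within 0.8 kcal/mol of the barrier at B3LYP-D3(BJ)/def2-SVP in eight of ten or more of these steps: allow for as much on a next step of the class. Held against this step: the sum, 33.7 kcal/mol, lies 0.3 kcal/mol from the barrier at B3LYP-D3(BJ)/def2-SVP, 33.4 kcal/mol: inside the allowance.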